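Which bonds change in the step `O=[C:1]=[CH:5]F.C1CCC/[CH:7]=[CH:8]/CC1>>O=[C:1]1[C@@H:5](F)[C@@H:7]2CCCCCC[C@@H:8]12`, and what barrier does it have in two kinds of calculation? The ketene `O=[C:1]=[CH:5]F` carries its oxygen on C1, and C5 bears one fluorine and one hydrogen; C1 has no hydrogen and is doubly bonded to both the oxygen and C5. The alkene `[CH:7]1=[CH:8]/CCCCCC/1` is an eight-membered ring drawn with a trans double bond between C7 and C8; each of these two carbons bears one hydrogen and one ring methylene group, and a chain of six methylene groups links them. The step drawn here, read from left to right, is a [2+2] cycloaddition of a ketene with an alkene to a cyclobutanone. Two bonds form, both between the two molecules: C5-C7 joins the fluorine-bearing ketene carbon to one alkene carbon, and C1-C8 joins the central ketene carbon to the other alkene carbon. C5-C1 drops to a single bond, and C8-C7 drops to a single bond. The carbon-oxygen double bond on C1 stays as drawn, and no bond breaks in this step. The product has a new four-membered ring of C1, C5, C7 and C8, a cyclobutanone, fused through C7-C8 to the eight-membered ring. C1 is now a ketone carbon bonded to C5 and C8; C5 bears fluorine and hydrogen between C1 and C7; C7 and C8 each bear their hydrogen and their ring methylene group. C5, C7 and C8 are drawn as three defined stereocentres. The geometries come from B3LYP-D3(BJ)/def2-SVP; the barriers, electronic energies in the gas phase, count from the complex of the two partners. The two molecules first bind to a complex that lies 0.4 kcal/mol below them at B3LYP-D3(BJ)/def2-SVP; from the separated molecules the saddle point stands at 1.0 kcal/mol: the barriers here count from the complex, where the climb starts. Keep basis-set superposition in mind: with a double-zeta basis, partners that sit close use each other's basis functions, so the complex and the saddle point both come out a few kcal/mol too low relative to the separated molecules. This step's barrier is 1.4 kcal/mol at B3LYP-D3(BJ)/def2-SVP and 2.1 kcal/mol at B3LYP-D3(BJ)/def2-TZVP: it moves by +0.7 kcal/mol. Over 94 steps of the class, computed alike, that change has a median of +1.4 kcal/mol; its middle eight tenths run from +0.7 kcal/mol to +2.1 kcal/mol: this step lies at the lower edge of that span. Add the class's median to a barrier at B3LYP-D3(BJ)/def2-SVP: in eight of ten or more of these steps the sum lay within 0.7 kcal/mol of the barrier at B3LYP-D3(BJ)/def2-TZVP; on a next step of the class allow for as much. For this step the sum is 2.8 kcal/mol and the barrier at B3LYP-D3(BJ)/def2-TZVP 2.1 kcal/mol: 0.7 kcal/mol apart, within the allowance; taken as it is, the barrier at B3LYP-D3(BJ)/def2-SVP misses that at B3LYP-D3(BJ)/def2-TZVP by 0.7 kcal/mol; this step is one of the 94 steps counted.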